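What does the transition state of the step `Cc1ncc(/C=C/c2ccc(N(C)C[C:4]#[CH:5])cc2)c2c1OC(C)(C)OC2.COc1ccc([N:7]=[N+:3]=[N-:8])cc1>>COc1ccc(-[n:7]2[c:4](CN(C)c3ccc(/C=C/c4cnc(C)c5c4COC(C)(C)O5)cc3)[cH:5][n:8][n:3]2)cc1` look like, and how high is its barrier?

C5 is the terminal alkyne carbon and bears its hydrogen. C4 carries a methylene joined to a nitrogen that bears a methyl group and an aryl ring. On the azide, N7 bears the anisyl ring, N3 is the central nitrogen and N8 the terminal one. Two bonds must form, C5-N8 and C4-N7. Read left to right, the step is a cycloaddition of an azide to a terminal alkyne that gives the 1,5-triazole.

The forecaster had the drawings, the changing bonds, the method and what was asked, but no number. The forecaster reasoned that the alkyne was unactivated, since a methylene insulated the aniline nitrogen from the triple bond. The forecaster expected the anisyl group to do little for the azide. The barrier should then be dominated by the cost of bending the azide and the alkyne. The forecaster argued that attraction between the two aromatic partners would be partly lost at the saddle point, and that this would raise the barrier. Repulsion between the anisyl ring and the aminomethyl substituent should add a little more. The transition state should be early and moderately asynchronous. The forecaster expected the bond from N8 to C5 to be the shorter of the two, since it pictured N8 as the least hindered end of the azide and mistook it for the end with the most nucleophilic character, which is in fact the substituted nitrogen, N7. The forecaster reasoned that C4-N7 joined two substituted atoms, so repulsion would hold that bond back. OrbMol v2 (a neural network potential) yielded geometries and energies. The potential imitates ωB97M-V with def2-TZVPD. Energies and geometries both include a correction from a small network trained on like steps at the potential's target DFT level.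

What are the forming bonds like at the transition state? The calculation finds 2.09 Å for C5-N8 and 2.18 Å for C4-N7 at the transition state. The forecast of 2.03 Å for C5-N8 is 0.06 Å shorter than the calculated value. The forecast of 2.24 Å for C4-N7 is 0.06 Å longer than the calculated value. The product has a C5-N8 length of 1.36 Å at the product end and a C4-N7 distance of 1.36 Å at the product end.

How far have the bonds changed at the transition state? Here GFN2-xTB supplied charges and Wiberg bond orders. The two forming bonds appear as C5-N8 with a bond order of 0.30 at the saddle and C4-N7 with a bond order of 0.23. The alkyne and azide bonds appear as C5-C4 with a bond order of 2.57, N7-N3 with a bond order of 1.44 and N3-N8 with a bond order of 2.06.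

Which partner gives electrons? The substrate has given up electron density at the saddle point, and the anisyl azide has taken up electron density at the transition state.

Now the energy. Barriers count from the two partners' complex, in gas-phase electronic energy. For this step the calculation returns an activation barrier of 25.3 kcal/mol. The blind guess of 25.0 kcal/mol for the barrier lies 0.3 kcal/mol under the calculated value. The step closes with a -67.2 kcal/mol reaction energy from the first minimum to the last. The barrier is counted from one arrangement and conformer of the partners, and a lower one is not ruled out.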